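Two bonds have to break in `Fc1ccccc1-[n:6]1[n:9][n:8][c:7](C(F)(F)F)[n:3]1>>Fc1ccccc1[N-:6][N+:3]#[C:7]C(F)(F)F.[N:9]#[N:8]`: C7-N8 and N6-N9. No new bond is drawn between atoms that start apart, and the rest of the change lies in two bonds that already exist, C7-N3 and N9-N8. Read the left side of the arrow. It is a tetrazole, a five-membered ring of four nitrogens and one carbon, and going round it the atoms run N6, N9, N8, C7, N3 and then N6 again. N6 carries the aryl ring, which has a fluorine on the carbon next to the point of attachment. C7 carries the trifluoromethyl group. N3, N8 and N9 carry no substituent. Now cut the ring at C7-N8 and at N6-N9. That leaves two fragments. One is N9 and N8 alone, the molecule `N#N`, with a triple bond between them as drawn. The other is the open chain `Fc1ccccc1[N-:6][N+:3]#[C:7]C(F)(F)F`, which runs from the aryl ring through N6 and N3 to C7 and ends in the trifluoromethyl group. As drawn, N6 now bears a negative charge, N3 a positive one, and C7-N3 is a triple bond. The two formal charges cancel, so the chain is neutral overall. One molecule goes in, two come out, and no other reagent stands in the equation. The plain question is the price of this ring opening: how high is the barrier?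

Each number in a solvent rests on single points at the gas-phase geometries, in electronic energy at B3LYP-D3(BJ)/def2-SVP, and is set against the gas phase; the barrier is counted from the minimum at the reactant end of the path; up to 0.5 kcal/mol counts as about the same. For this ring opening the calculation finds a barrier of 37.1 kcal/mol in the gas phase. The aryl ring on N6 and the trifluoromethyl group on C7 come through the step as drawn, each on its own atom. Acetonitrile raises the barrier by 3.3 kcal/mol in the conductor-like model and raises it by 4.4 kcal/mol in SMD. N9 and N8 are the two atoms that end up apart from everything else in the drawn products. Toluene raises the barrier by 1.9 kcal/mol in the conductor-like model and raises it by 2.4 kcal/mol in SMD. C7 is the one carbon of the ring, and in the product it stands at the end of the triple bond next to the trifluoromethyl group. In the conductor-like model the barrier comes out 1.4 kcal/mol higher in acetonitrile than in toluene. By charge is meant the IAO charge. The labelled atoms are the ring atoms N6, N9, N8, C7 and N3 as drawn, and at them C7-N8 and N6-N9 break and C7-N3 and N9-N8 change in bond order. Signs aside, the labelled atoms bear 0.51 e less charge at the transition state than at the reactant end of the path. Take 100 steps computed alike whose labelled atoms bear over 0.10 e less charge, signs aside, at the transition state: acetonitrile in the conductor-like model lowers the barrier in 31 of them, leaves it about the same in 35 and raises it in 34; this step is among the 34 with the higher barrier; in SMD acetonitrile raises this step's barrier.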